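`[BH3-:8][NH3+:7].COC(=O)CC[C:4](C)=[O:5]>>[BH2:8][NH2:7].COC(=O)CC[C@H:4](C)[OH:5]`

`[BH3-:8][NH3+:7].C[C:4](CC1OCCO1)=[O:5]>>[BH2:8][NH2:7].C[C@@H:4](CC1OCCO1)[OH:5]`

One class holds both reactions shown: taken from left to right as drawn, either one is a transfer of two hydrogens from an amine borane to a carbonyl group.

The single change between the two reactions lies in one group of the ketone: the (methoxycarbonyl)methyl member carries a (methoxycarbonyl)methyl group where the 1,3-dioxolan-2-yl member carries a 1,3-dioxolan-2-yl group, a five-membered ring with two oxygen atoms. On the left-hand side of each reaction stand ammonia borane and this ketone, with C4 doubly bonded to O5, H7 on N7 and H8 on B8; B8 bears a formal negative charge and N7 a formal positive charge. On the right-hand side stand neutral aminoborane and a secondary alcohol. The right-hand side has two bonds that the left-hand side lacks, H7-O5 and H8-C4, while the bonds H7-N7 and B8-H8 are gone. C4-O5 drops to a single bond, and C4 is a stereocentre on the right-hand side. The changed group stands further off from these atoms: on both sides, one methylene carbon separates it from C4.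

The four reaction energies are electronic energies, computed at B3LYP-D3(BJ)/def2-SVP; the structures of reactants and products were optimised once, in the gas phase, and both media use them; both reaction energies are defined alike: the difference between the separate, relaxed molecules of the two sides, with the left-hand side subtracted; which member has the lower, that is the more negative, reaction energy is said only for differences above 1.0 kcal/mol.

In the gas phase the (methoxycarbonyl)methyl member shows a reaction energy of -19.2 kcal/mol, the 1,3-dioxolan-2-yl member one of -21.0 kcal/mol: a difference of 1.8 kcal/mol, and the 1,3-dioxolan-2-yl member lies lower.

The (methoxycarbonyl)methyl member's reaction energy in a conductor-like polarizable continuum model of toluene amounts to -12.5 kcal/mol, the 1,3-dioxolan-2-yl member's to -14.6 kcal/mol; the difference comes to 2.1 kcal/mol, and the lower value belongs to the 1,3-dioxolan-2-yl member.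

On paper, the 1,3-dioxolan-2-yl member's reaction forwards and the (methoxycarbonyl)methyl member's backwards add up to an exchange, whose energy is the 1,3-dioxolan-2-yl member's reaction energy less the (methoxycarbonyl)methyl member's.

The step from the gas phase to the conductor-like model of toluene changes the reaction energy of the (methoxycarbonyl)methyl member by +6.7 kcal/mol and that of the 1,3-dioxolan-2-yl member by +6.4 kcal/mol; the difference between the two changes by 0.3 kcal/mol, from -1.8 kcal/mol to -2.1 kcal/mol.

For 271 pairs from 249 reactions of the class, the median sizes are 5.8 kcal/mol for the shift of a reaction energy and 0.4 kcal/mol for the change of a difference; in eight pairs out of ten the change stays at 0.7 kcal/mol or less; a lower member is named in the gas phase in 198 pairs; in the conductor-like model of toluene that member stays lower in 190, gives way in none, and the call is too close in 8; this pair was itself counted.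

For one more pair from the class, carry the difference in the gas phase over unchanged; eight times out of ten the difference in the conductor-like model of toluene lies within 0.7 kcal/mol of that; the ranking is kept in 190 of 198 ranked pairs; for a single reaction energy the median shift is 5.8 kcal/mol, two times the difference's 0.4 kcal/mol or more; what is measured is the change of medium, not the error of the continuum model.

The rule, applied to this pair, misses by 0.3 kcal/mol, within the 0.7 kcal/mol allowed; in the gas phase as in the conductor-like model of toluene, the lower reaction energy belongs to the 1,3-dioxolan-2-yl member.

How often such an estimate holds was counted on some computed cases of the class; for further cases it may hold less often.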